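Here is the step, and your eye goes first to the groups next to the palladium: `[Pd+:1](<-[P:4](C)(C)C)(<-[P:5](C)(C)C)[CH2:3][CH2:6]c1c(cccc1)C(=O)O/N=C(\C)c1oc2ccccc2n1>>[PdH+:1]<-1(<-[P:5](C)(C)C)(<-[CH2:3]=[CH:6]1c1ccccc1C(=O)O/N=C(\C)c1oc2c(n1)cccc2)<-[P:4](C)(C)C`

What sits on the metal? At the start Pd1 bears two trimethylphosphine ligands. Beside them stands the chain C3-C6, and C6 carries a benzene ring. On the neighbouring ring carbon an ester group leads through its oxygen to an oxime, whose carbon holds a methyl group and a benzoxazole, with the oxygen and nitrogen of that ring both attached to the carbon that joins the oxime. What happens here is the loss of a beta hydrogen from a cationic palladium alkyl to the metal. At the start H6 and C6 are held by Pd1 in an agostic contact that is not drawn. In the drawing Pd1-H6 forms while C6-H6 breaks; C6 joins Pd1 as part of the bound alkene. On Pd1, C3 lies opposite P5 at the start and the former H6 opposite P4 at the end, and no rearranged form was examined. OrbMol v2 (a neural network potential) provided both geometries and energies.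

Working from the drawing, the type of step and a note on the start, with no number in hand, the forecaster reasoned that the start was already a held arrangement, with the C6-H6 bond leaning into a vacant site on the cationic metal, so most of the approach had been paid for. What remained, in that view, was a short slide of the hydrogen from carbon onto palladium as the C3-C6 link gained double-bond character, and this pointed to a small barrier for an electron-poor late metal. The forecaster then weighed the two phosphines, strong donors on neighbouring sites, and judged that a hydride ending across from one of them made an unfavourable pairing, which weakened the product and pushed its energy above the start. Those same donors, the reasoning went, also took away some of the metal's electrophilicity and loosened its side-on hold on the alkene. The aryl group on C6 offered some help through a styrene-like alkene, yet the ortho ester and oxime portion left that ring mildly electron-poor and twisted it, while the remote benzoxazole took no part, and the forecaster settled on an uphill step. An uphill step, it concluded, called for a late saddle lying near the product in energy, with the forming bond to palladium almost a full hydride bond and the breaking bond to carbon well stretched.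

Turn now to what the calculation found. OrbMol v2 aims to copy ωB97M-V/def2-TZVPD; a small network trained at this level on similar steps corrected the electronic energies. The complex is a singly charged cation, computed without a counterion. Gas-phase electronic energy is meant, counted from the starting minimum. The path makes a climb of 4.5 kcal/mol to the saddle point. The barrier is that of a single starting conformer. The forecast of 6.0 kcal/mol for the barrier proved 1.5 kcal/mol too high. The step ends 2.5 kcal/mol above its start. The guess of 4.5 kcal/mol for end minus start proved 2.0 kcal/mol too high. In one direction, forward or back, the barrier is near the error of the method. Electronic energies contain no zero-point energy, and a hydrogen moves in this step.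

Now follow the moving hydrogen. C6-H6 moves from 1.19 Å in the first minimum to 1.68 Å in the transition state. The guess for C6-H6 at the saddle point, 1.58 Å, came out 0.10 Å too short. Pd1-H6 is 1.59 Å in the transition state and 1.56 Å in the second minimum. The guess for Pd1-H6 in the transition structure, 1.63 Å, was 0.04 Å too long.

Which other bonds answer that motion? Pd1-C6 moves from 2.35 Å in the first minimum to 2.29 Å at the saddle point. Pd1-C3 passes from 2.03 Å through 2.15 Å in the transition structure to 2.29 Å. C3-C6 is 1.50 Å in the first minimum, 1.40 Å at the saddle and 1.36 Å in the second minimum.

And what of the phosphines, which stay on the metal throughout? Pd1-P4 comes to 2.35 Å at the transition state, against 2.27 Å in the first minimum and 2.39 Å in the second minimum. In the first minimum Pd1-P5 is 2.37 Å, at the transition state 2.30 Å, in the second minimum 2.26 Å.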